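What does this step do to its atoms, and what can I carry from its barrier to a further step of its kind?

Let us start patiently with the groups on the reacting atoms in the drawing: `C/[N:1]=[N+:6](\C)[N-:8]C(=O)C(F)(F)F.C[CH:3]=[CH2:4]>>C[N:1]1[N:6](C)[N:8](C(=O)C(F)(F)F)[CH2:4][C@@H:3]1C`. The step drawn here, read from left to right, is a 1,3-dipolar cycloaddition of an azimine to an alkene. The azimine `C/[N:1]=[N+:6](\C)[N-:8]C(=O)C(F)(F)F` is a chain of three nitrogens. Its end atom N1 carries a methyl group and a double bond to the central N6, which carries a second methyl group and the formal positive charge. The other end, N8, carries the formal negative charge and a trifluoroacetyl group, whose carbonyl carbon is bonded to N8. The partner, propene `[CH2:4]=[CH:3]C`, offers the double bond C3-C4: C3 carries a methyl group and one hydrogen, and C4 is a methylene end. Two bonds form: N1-C3 and N8-C4. N1-N6 drops to a single bond, and so does C3-C4. The product `C[C@H:3]1[CH2:4][N:8](C(=O)C(F)(F)F)[N:6](C)[N:1]1C` is a ring of five atoms, running N1, N6, N8, C4, C3, and it carries no formal charges. Its C3 is a stereocentre, drawn as one configuration.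

As its zero a barrier has the separated molecules; a solvent model enters by single points alone, on the geometries optimised in the gas phase; all barriers rest on electronic energies from B3LYP-D3(BJ)/def2-SVP. This step has a barrier of 3.8 kcal/mol in the gas phase and one of 8.5 kcal/mol in a conductor-like polarizable continuum model of acetonitrile, and the shift is +4.7 kcal/mol. Looking at all 203 counted steps of this class, the shifts centre on a median of +4.1 kcal/mol, with eight of ten inside +1.7 kcal/mol to +6.3 kcal/mol; this step, itself counted, lies within that span. When a further step of the class is taken up, to get the barrier in the conductor-like model of acetonitrile, add 4.1 kcal/mol to the one in the gas phase; the margin on that is 2.4 kcal/mol (so far does the span reach from its median); the margin tells how well the one medium's barrier can stand in for the other's, nothing on the continuum model's accuracy; more than half of the median shift is margin here (2.4 kcal/mol of 4.1 kcal/mol): the direction carries to a further step, the size much less so. For the step at hand, 3.8 kcal/mol plus 4.1 kcal/mol gives 7.9 kcal/mol; the barrier computed in the conductor-like model of acetonitrile is 8.5 kcal/mol, and that leaves 0.6 kcal/mol, inside the margin; without the 4.1 kcal/mol of the rule the gap is 4.7 kcal/mol. This step's gas-phase barrier is better taken from ωB97M-V/def2-TZVP, which on the same geometries gives 10.8 kcal/mol.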